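`C[C:3]([CH:7]=[CH2:5])=[CH2:1].C[N:6]=[O:9]`

Two bonds have to be made and none has to be broken outright: C1-N6 forms between one methylene end of the diene and the nitrogen of the partner, and C5-O9 forms between the other methylene end and the oxygen of the partner. Four further bonds change their order. C1-C3 drops to a single bond, C7-C5 drops to a single bond, C3-C7 rises to a double bond, and N6-O9 drops to a single bond. The whole change, as drawn, is `C[C:3]([CH:7]=[CH2:5])=[CH2:1].C[N:6]=[O:9]>>C[C:3]1=[CH:7][CH2:5][O:9][N:6](C)[CH2:1]1`.

The diene is isoprene, `C=CC(=C)C`, labelled `C[C:3]([CH:7]=[CH2:5])=[CH2:1]`. Its four-carbon chain runs C1, C3, C7, C5, with a double bond at each end of the chain. C3 bears a methyl group, C7 bears one hydrogen, and the two end carbons, C1 and C5, each bear two hydrogens and no other group. The partner is nitrosomethane, `CN=O`, labelled `C[N:6]=[O:9]`: N6 carries a methyl group and O9 carries no substituent. Of the four atoms that gain a new bond, N6 therefore bears a methyl group itself, and C1 stands next to the methyl-bearing C3. C5 has C7 as its neighbour, with a hydrogen there.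

The product is `CC1=CCON(C)C1`, labelled `C[C:3]1=[CH:7][CH2:5][O:9][N:6](C)[CH2:1]1`, a six-membered ring that runs O9, N6, C1, C3, C7, C5 and back to O9. Nitrogen and oxygen are neighbours in this ring. The methyl group of the diene ends up on C3, one of the two alkene carbons of the ring, and the methyl group of the partner stays on N6, now a ring nitrogen with three single bonds. C1 is a ring methylene between N6 and C3, and C5 is a ring methylene between C7 and O9. The reverse pairing of the two ends is not part of this case.

This reaction's class has a card, which rests on 54 reactions of our own computing; each is, as drawn, a hetero-Diels-Alder reaction of a diene with a heterodienophile, and has a path that joins its two ends; all of them are computed here along the path that takes the exo approach, form pairings other than those of a cyclopentadiene, a furan, butadiene or a 1-substituted open-chain diene with an aliphatic aldehyde, and have 7 to 10 non-hydrogen atoms in all. Energies are electronic energies at ωB97M-V/def2-TZVP//B3LYP-D3(BJ)/def2-SVP in the gas phase; a barrier counts from the separated molecules. The card's median barrier is 22.3 kcal/mol, and eight of ten of its barriers lie between 19.9 kcal/mol and 29.4 kcal/mol. As an estimate for a member left out, the median of the others has a mean absolute error of 2.8 kcal/mol; for 52% of the members it lies within two kcal/mol. The card's estimate for this reaction, made without it, comes to 22.3 kcal/mol. Its calculated barrier is 22.2 kcal/mol. Among the card's barriers this one lies inside the span that holds eight of ten. At 0.1 kcal/mol too high, the estimate's miss is smaller than the card's mean error of 2.8 kcal/mol. At the saddle point, C1-N6 measures 1.74 Å to 2.08 Å in eight of ten of the card's reactions, 1.95 Å by the card's estimate and 1.94 Å in the calculation; C5-O9 measures 2.00 Å to 2.30 Å in eight of ten of the card's reactions, 2.19 Å by the card's estimate and 2.29 Å in the calculation. By how far its bonds have changed, this is an early transition state.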